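The case under discussion is `CC[C:1]#[N+:8][N-:9]C.CC(C)[C:4]#[CH:3]>>CC[c:1]1[n:8][n:9](C)[cH:3][c:4]1C(C)C`. The dipole carbon C1 carries an ethyl group, N8 carries no substituent, and the terminal nitrogen N9 carries a methyl group. In the alkyne, C4 carries an isopropyl group and C3 carries one hydrogen. As drawn, C1-C4 and N9-C3 form, and the ethyl-bearing C1 comes to stand next to the isopropyl-bearing C4. The product `CCc1nn(C)cc1C(C)C` holds a five-membered ring. The step drawn here, read from left to right, is a 1,3-dipolar cycloaddition of a nitrile imine to an alkyne.

The forecaster reasoned that nitrile imines react readily with simple alkynes. It expected the alkyl alkyne to be an unactivated partner. The forecaster thought the pairing drawn here less favorable than one bringing the bare C3 to C1. It expected the two alkyl groups at the forming C1-C4 bond and the poorer orbital match to add to the barrier. The forecaster reasoned that a triple bond and a weakly bonded dipole would give way to two new sigma bonds and an aromatic ring. It expected the step to run downhill, with the alkyl groups changing little.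

For the energies below, unless something else is named, barriers are counted from the separated molecules and given in electronic energy, in the gas phase, at ωB97M-V/def2-TZVP//B3LYP-D3(BJ)/def2-SVP. The calculation gives a barrier of 8.0 kcal/mol in electronic energy above the separated molecules at ωB97M-V/def2-TZVP//B3LYP-D3(BJ)/def2-SVP in the gas phase. For the climb to the saddle point, the blind forecast of 13.0 kcal/mol for the barrier in electronic energy above the separated molecules at ωB97M-V/def2-TZVP//B3LYP-D3(BJ)/def2-SVP in the gas phase came out 5.0 kcal/mol too high.

That figure is one choice of energy among several. Zero-point energy is the vibrational energy that a molecule retains in its lowest vibrational state. With that term included, the saddle point stands at a barrier of 8.9 kcal/mol in electronic energy with zero-point energy above the separated molecules at ωB97M-V/def2-TZVP//B3LYP-D3(BJ)/def2-SVP in the gas phase. Going from electronic energy to electronic energy with zero-point energy at B3LYP-D3(BJ)/def2-SVP in the gas phase moves the barrier, counted from the separated molecules, by 0.9 kcal/mol: the two values count as about the same. Enthalpy comes next, with a barrier of 8.4 kcal/mol in enthalpy above the separated molecules at ωB97M-V/def2-TZVP//B3LYP-D3(BJ)/def2-SVP in the gas phase. Going from electronic energy to enthalpy at B3LYP-D3(BJ)/def2-SVP in the gas phase moves the barrier, counted from the separated molecules, by 0.4 kcal/mol: the two values count as about the same. Free energy enters with a barrier of 21.7 kcal/mol in free energy (harmonic, 1 atm) above the separated molecules at ωB97M-V/def2-TZVP//B3LYP-D3(BJ)/def2-SVP in the gas phase. Going from electronic energy to free energy (harmonic, 1 atm) at B3LYP-D3(BJ)/def2-SVP in the gas phase raises the barrier, counted from the separated molecules, by 13.7 kcal/mol. The treatment of low modes gives a barrier of 22.2 kcal/mol in free energy (low modes after Grimme, 1 atm) above the separated molecules at ωB97M-V/def2-TZVP//B3LYP-D3(BJ)/def2-SVP in the gas phase. A change of standard state brings a barrier of 19.8 kcal/mol in free energy (harmonic, 1 M) above the separated molecules at ωB97M-V/def2-TZVP//B3LYP-D3(BJ)/def2-SVP in the gas phase, and with the low modes after Grimme it brings a barrier of 20.3 kcal/mol in free energy (low modes after Grimme, 1 M) above the separated molecules at ωB97M-V/def2-TZVP//B3LYP-D3(BJ)/def2-SVP in the gas phase.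

The method can be varied in the same way. Across the methods, keeping the structures of the saddle point and of the minima on both sides as B3LYP-D3(BJ)/def2-SVP gave them, the barrier in electronic energy above the separated molecules in the gas phase is 4.7 kcal/mol at B3LYP-D3(BJ)/def2-SVP, 11.0 kcal/mol at B3LYP/6-31G(d), 8.2 kcal/mol at ωB97X-D/6-311+G(d,p), 9.6 kcal/mol at ωB97X-D/def2-TZVP and 8.0 kcal/mol at ωB97M-V/def2-TZVP. First, from B3LYP-D3(BJ)/def2-SVP to B3LYP/6-31G(d)//B3LYP-D3(BJ)/def2-SVP the barrier, counted from the separated molecules, rises by 6.3 kcal/mol; both barriers are in electronic energy in the gas phase. Next, from B3LYP-D3(BJ)/def2-SVP to ωB97X-D/6-311+G(d,p)//B3LYP-D3(BJ)/def2-SVP the barrier, counted from the separated molecules, rises by 3.5 kcal/mol; both barriers are in electronic energy in the gas phase. Then, from B3LYP-D3(BJ)/def2-SVP to ωB97X-D/def2-TZVP//B3LYP-D3(BJ)/def2-SVP the barrier, counted from the separated molecules, rises by 4.9 kcal/mol; both barriers are in electronic energy in the gas phase.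

The path ends with a -106.1 kcal/mol reaction energy in electronic energy between the minima at the two ends of the path at ωB97M-V/def2-TZVP//B3LYP-D3(BJ)/def2-SVP in the gas phase. The geometry's own level gives a -102.7 kcal/mol reaction energy in electronic energy between the minima at the two ends of the path at B3LYP-D3(BJ)/def2-SVP in the gas phase. The separate molecules show a -111.2 kcal/mol reaction energy in electronic energy between the separate, relaxed molecules of the two sides at ωB97M-V/def2-TZVP//B3LYP-D3(BJ)/def2-SVP in the gas phase. The blind forecast of -76.0 kcal/mol for the reaction energy in electronic energy between the separate, relaxed molecules of the two sides at ωB97M-V/def2-TZVP//B3LYP-D3(BJ)/def2-SVP in the gas phase came out 35.2 kcal/mol too high.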